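Question: what number is "the barrier" of the step `C[N-:8][N+:1]#[C:7]C(F)(F)F.CC(C)OC[C:2]#[CH:3]>>CC(C)OC[c:2]1[c:7](C(F)(F)F)[n:1][n:8](C)[cH:3]1`, once its zero, level and medium are named?

Five atoms form the ring in which the bonds change: C7, N1 and N8 of `C[N-:8][N+:1]#[C:7]C(F)(F)F`, with C2 and C3 of the alkyne `[CH:3]#[C:2]COC(C)C`. C7 carries the trifluoromethyl group, N8 the methyl group, C2 the isopropoxymethyl side chain and C3 its hydrogen. Two new bonds close the ring: C7-C2 and N8-C3. The step drawn here, read from left to right, is a 1,3-dipolar cycloaddition of a nitrile imine to an alkyne.

Three things are open. How high does the saddle point stand? From which starting point is that height counted? How does the figure move with the level of theory and with the medium?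

The level is ωB97M-V/def2-TZVP//B3LYP-D3(BJ)/def2-SVP in the gas phase, the energies are given in electronic energy and a barrier is counted from the separated molecules, unless something else is named. The calculation gives a barrier of 7.1 kcal/mol in electronic energy above the separated molecules at ωB97M-V/def2-TZVP//B3LYP-D3(BJ)/def2-SVP in the gas phase.

Two partners offer a second zero: the complex they form, the minimum at the reactant end of the path. The same saddle point then carries a barrier of 10.9 kcal/mol in electronic energy above the complex of the two partners at ωB97M-V/def2-TZVP//B3LYP-D3(BJ)/def2-SVP in the gas phase. The gap between these two zeros can also be read at the level that produced the geometries. Counted from the complex of the two partners the barrier in electronic energy at B3LYP-D3(BJ)/def2-SVP in the gas phase is 6.1 kcal/mol higher than counted from the separated molecules. One caution: in a basis of this size each partner borrows the other's basis functions once the two are close, which lowers the complex and the transition state by a few kcal/mol against the separated molecules (basis-set superposition).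

Now the level of theory. Keeping the structures of the saddle point and of the minima on both sides as B3LYP-D3(BJ)/def2-SVP gave them, the barrier in electronic energy above the separated molecules in the gas phase is 2.4 kcal/mol at B3LYP-D3(BJ)/def2-SVP, 7.4 kcal/mol at B3LYP/6-31G(d), 8.9 kcal/mol at M06-2X/def2-TZVP and 7.1 kcal/mol at ωB97M-V/def2-TZVP. Two of these levels can be set directly against the level of the geometries. Going from B3LYP-D3(BJ)/def2-SVP to B3LYP/6-31G(d)//B3LYP-D3(BJ)/def2-SVP, in electronic energy in the gas phase, raises the barrier, counted from the separated molecules, by 5.0 kcal/mol. Going from B3LYP-D3(BJ)/def2-SVP to M06-2X/def2-TZVP//B3LYP-D3(BJ)/def2-SVP, in electronic energy in the gas phase, raises the barrier, counted from the separated molecules, by 6.5 kcal/mol.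

Last comes the medium, with two solvents, each in two continuum models. The barrier, counted from the separated molecules, rises by 2.0 kcal/mol on the way from the gas phase into a conductor-like polarizable continuum model of acetonitrile, at B3LYP-D3(BJ)/def2-SVP, in electronic energy, and the barrier, counted from the separated molecules, rises by 1.7 kcal/mol on the way from the gas phase into the SMD (solvation model based on density) continuum model of acetonitrile, at B3LYP-D3(BJ)/def2-SVP, in electronic energy. The barrier, counted from the separated molecules, rises by 1.1 kcal/mol on the way from the gas phase into a conductor-like polarizable continuum model of toluene, at B3LYP-D3(BJ)/def2-SVP, in electronic energy, and the barrier, counted from the separated molecules, moves by 1.0 kcal/mol on the way from the gas phase into the SMD (solvation model based on density) continuum model of toluene, at B3LYP-D3(BJ)/def2-SVP, in electronic energy: the two values count as about the same.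

The path leads on to the product `CC(C)OCc1cn(C)nc1C(F)(F)F`, with its closed ring. The step ends with a reaction energy of -112.7 kcal/mol in electronic energy between the minima at the two ends of the path at B3LYP-D3(BJ)/def2-SVP in the gas phase. It closes with a reaction energy of -115.2 kcal/mol in electronic energy between the minima at the two ends of the path at ωB97M-V/def2-TZVP//B3LYP-D3(BJ)/def2-SVP in the gas phase.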